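`N#C[C:1](N[CH2:9][CH:6](N)[CH3:8])=[O:3]`

Let us draw the ring in which the bonds change: six atoms at the saddle point, and going round them we have C1, O3, H8, C8, C6 and C9. Everything that happens in this step happens on that loop.

We start from `N#C[C:1](N[CH2:9][CH:6](N)[CH3:8])=[O:3]`. C1 is the amide carbon; it carries the cyano group, the oxygen O3 and the nitrogen that leads on to the methylene C9. C9 is attached to C6, which holds the amino group and the methyl carbon C8, and H8 is one of the hydrogens on C8. Now we walk round. The C8-H8 bond breaks and the O3-H8 bond forms, so the hydrogen goes from the methyl group to the oxygen. The C6-C9 bond breaks, which cuts the chain in two. The C9-C1 bond forms, and with the nitrogen already joining these two carbons a three-membered ring closes. C6-C8 rises to a double bond and C1-O3 drops to a single bond. What we are left with is `C=CN` on one side and `N#CC1(O)CN1` on the other.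

Two questions go on the board. How high is the climb to this saddle point? And how much does that height move when we keep the structures and change the level?

A word on conventions as we write energies down: the level is B3LYP-D3(BJ)/def2-SVP in the gas phase and the energies are given in electronic energy, unless something else is named; a barrier is counted from the minimum at the reactant end of the path. All other levels are single points on the structures optimised there.

For the height, the calculation tells us that the barrier in electronic energy above the minimum at the reactant end of the path in the gas phase, always with the saddle point and the minima on both sides as optimised at B3LYP-D3(BJ)/def2-SVP, comes to 82.6 kcal/mol at B3LYP-D3(BJ)/def2-SVP, 84.0 kcal/mol at B3LYP/def2-SVP, 84.6 kcal/mol at M06-2X/def2-TZVP and 85.8 kcal/mol at ωB97M-V/def2-TZVP.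

Now the reaction energies, level by level. At the geometry's own level the calculation gives a reaction energy of 50.5 kcal/mol in electronic energy between the minima at the two ends of the path at B3LYP-D3(BJ)/def2-SVP in the gas phase. With the dispersion term left out we get a reaction energy of 49.8 kcal/mol in electronic energy between the minima at the two ends of the path at B3LYP/def2-SVP//B3LYP-D3(BJ)/def2-SVP in the gas phase. Next comes a reaction energy of 44.8 kcal/mol in electronic energy between the minima at the two ends of the path at M06-2X/def2-TZVP//B3LYP-D3(BJ)/def2-SVP in the gas phase. The fourth entry on the board is a reaction energy of 47.4 kcal/mol in electronic energy between the minima at the two ends of the path at ωB97M-V/def2-TZVP//B3LYP-D3(BJ)/def2-SVP in the gas phase.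

That leaves the shifts of the barrier against the geometry's own level, in the same order. For the dispersion term the calculation gives that at B3LYP-D3(BJ)/def2-SVP, in electronic energy, the D3(BJ) dispersion term lowers the barrier, counted from the minimum at the reactant end of the path, by 1.3 kcal/mol. Then we find that going from B3LYP-D3(BJ)/def2-SVP to M06-2X/def2-TZVP//B3LYP-D3(BJ)/def2-SVP, in electronic energy in the gas phase, raises the barrier, counted from the minimum at the reactant end of the path, by 1.9 kcal/mol. And for the fourth level we find that going from B3LYP-D3(BJ)/def2-SVP to ωB97M-V/def2-TZVP//B3LYP-D3(BJ)/def2-SVP, in electronic energy in the gas phase, raises the barrier, counted from the minimum at the reactant end of the path, by 3.2 kcal/mol.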